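Three groups sit on or next to the reacting atoms of the step `O=[C:2]1[CH:4]=[C:1](c2ccncc2)[C@@H:7]1F>>O=[C:2]=[CH:4]/[C:1](c1ccncc1)=[CH:7]\F`: a carbonyl oxygen, a fluorine and a pyridyl group. The reactant as drawn is a four-membered ring of carbon atoms. C2 is the carbonyl carbon of that ring. C7 is bonded to C2 and bears the fluorine and one hydrogen. C1 is bonded to C7 and bears the pyridyl group. C4 carries a single hydrogen, stands between C2 and C1, and is drawn with a double bond to C1.

The drawn product has no ring apart from the pyridine. C2 keeps its oxygen and now ends an open chain, with C7 at the other end of that chain, still bearing fluorine and hydrogen. Comparing the two drawings, C2-C7 breaks. C2-C4 rises to a double bond, C1-C7 rises to a double bond, and C4-C1 drops to a single bond. The step drawn here, read from left to right, is an electrocyclic ring opening of a cyclobutenone to a vinylketene.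

From these structures alone a forecaster formed a view of the step before any calculation was consulted. The forecaster reasoned that the step would be a single concerted event with no intermediate, so the path should run in one stage. The forecaster inferred that the fluorine on C7 had turned inward toward the ketene chain. It reasoned that this sense of rotation would raise the barrier. It expected the carbonyl group to weaken the ring and the pyridyl group to give some relief by conjugating with the forming double bond. The forecaster concluded that the barrier would come from the balance of these effects. The forecaster pictured a transition state roughly midway, with C2-C7 stretched and the ketene not yet linear. It reasoned that the reaction would be only mildly exothermic, so nothing should shift the saddle toward either end. The forecaster concluded that the transition state would be central.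

The discussion now turns from these expectations to the calculated path. For everything that comes next, energies are given in electronic energy at B3LYP-D3(BJ)/def2-SVP in the gas phase, unless something else is named, and a barrier is counted from the minimum at the reactant end of the path. Throughout, the bond orders are of Wiberg's kind, in the IAO basis.

The one bond lost in this step is C2-C7, and its length and bond order are the things to watch, with the energy beside them. Near the start of the stretch in which the bonds change, the calculation offers a first look at the ring. There, at 3% of the stretch of the path in which the bonds change the electronic energy at B3LYP-D3(BJ)/def2-SVP in the gas phase is 14.3 kcal/mol above the minimum at the reactant end of the path, with C2-C7 at 1.67 Å (bond order 0.84).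

Where does the top of the climb lie? On the computed path, the transition state comes at 54% of the stretch of the path in which the bonds change. The molecule to inspect next is the one at that saddle point, and the same bond is again the place to look. At the saddle point, at 54% of the stretch of the path in which the bonds change the electronic energy at B3LYP-D3(BJ)/def2-SVP in the gas phase is 33.8 kcal/mol above the minimum at the reactant end of the path, with C2-C7 at 2.10 Å (bond order 0.41).

At 54% of that stretch the path is not yet at its end: the energy there lies 37.3 kcal/mol above the minimum at the product end of the path. The calculation gives a -3.5 kcal/mol reaction energy in electronic energy between the minima at the two ends of the path at B3LYP-D3(BJ)/def2-SVP in the gas phase.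

How high is the climb as a whole? It comes out as a barrier of 33.8 kcal/mol in electronic energy above the minimum at the reactant end of the path at B3LYP-D3(BJ)/def2-SVP in the gas phase. Beside it stands a barrier of 36.9 kcal/mol in electronic energy above the minimum at the reactant end of the path at ωB97M-V/def2-TZVP//B3LYP-D3(BJ)/def2-SVP in the gas phase. As to the height, the blind forecast of 31.0 kcal/mol for the barrier in electronic energy above the minimum at the reactant end of the path at B3LYP-D3(BJ)/def2-SVP in the gas phase was 2.8 kcal/mol too low.

How far has the breaking bond come by the top? In the calculation, C2-C7 reaches half of its change at 48% of the stretch of the path in which the bonds change. The blind forecast that the transition state would be central holds: judged by how far the bond changes have come, the transition state is central. On the shape of the path, the forecast that the path would run in one stage holds: along the path the bonds change in one stage.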